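Take the ring opening `COc1ccc([C:8]2=[CH:4][C:5](=O)[C@@H:6]2C)cc1>>COc1ccc(/[C:8]([CH:4]=[C:5]=O)=[CH:6]\C)cc1`: C5-C6 breaks, and that is the one bond marked as broken, with none marked as formed. What does the drawing settle beyond that? The starting molecule holds a four-membered ring with a ketone in it. Reading the labels round that ring gives C8, C4, C5 and C6 in turn. C8 carries the methoxyphenyl group, C5 carries the oxygen, C4 carries a hydrogen, and C6 carries a hydrogen and the methyl group. With C5-C6 gone, the ring is open. C4-C8 drops to a single bond. C8-C6 rises to a double bond. C5-C4 rises to a double bond, and C5 ends up doubly bonded to both C4 and its oxygen. All of this is connectivity, and a sceptic asks what it leaves open.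

Where, then, is the fork? It lies in no bond. Both paths break C5-C6, and both end with a double bond at C8-C6. They part in the arrangement about that new double bond, and they go by the names of their products. The Z-alkene path ends at `C/[CH:6]=[C:8](/[CH:4]=[C:5]=O)c1ccc(OC)cc1`. The E-alkene path ends at `C/[CH:6]=[C:8](\[CH:4]=[C:5]=O)c1ccc(OC)cc1`. Read mark by mark, these two strings differ in one sign, the one that places the methyl group on C6 relative to the groups on C8.

Several things have to be known, and the drawing supplies none of them. Where does each saddle point stand between its two ends? How high is each one? Does anything at the saddle points tell the two apart?

Statements about bonds and atoms need their terms: the bond orders are of Wiberg's kind, in the IAO basis and the charges are IAO charges, at B3LYP-D3(BJ)/def2-SVP. On the position of the saddle points, the transition state is central in both paths. Height is the next unknown.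

Any height needs a convention, and here the level here is ωB97M-V/def2-TZVP//B3LYP-D3(BJ)/def2-SVP in the gas phase and the kind of energy electronic energy, save where another is named; a barrier is measured from the reactant at its lowest located minimum. How high are the two transition states, and what separates them? In the calculation, going from the Z-alkene path to the E-alkene path raises the barrier in electronic energy above the reactant at its lowest located minimum at ωB97M-V/def2-TZVP//B3LYP-D3(BJ)/def2-SVP in the gas phase by 3.3 kcal/mol, from 28.2 kcal/mol to 31.5 kcal/mol. On that gap, the Z-alkene path is favoured over the E-alkene path, of the paths computed.

A gap between two saddle points still leaves its source open. Do the end points of the two paths differ? As computed, the reaction energy in electronic energy between the reactant and the product, each at its lowest located minimum at ωB97M-V/def2-TZVP//B3LYP-D3(BJ)/def2-SVP in the gas phase on the Z-alkene path, 3.2 kcal/mol, and that on the E-alkene path, 3.4 kcal/mol, are about the same. And what of the two atoms of the breaking bond? C5 and C6 are its ends, and their charges are the next thing to set side by side. In the calculation, the two paths are about the same in the charge on C5 and the charge on C6, all at the transition state.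

One check remains for a sceptic: how far does the gap hang on the method? The functional used for the geometries supplies a second pair of barriers. There, the barrier in electronic energy above the reactant at its lowest located minimum at B3LYP-D3(BJ)/def2-SVP in the gas phase on the E-alkene path, 28.6 kcal/mol, is higher than that on the Z-alkene path, 25.4 kcal/mol.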